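`CO[C:4]1=[C:5](C=O)[CH2:6][O:9][C:1](=O)[CH2:7]1`

Reading the drawing: a methoxy group sits on C4 and a formyl group on C5, and the ring's double bond joins these two carbons. C6 and C7 are methylene carbons: C6 stands between C5 and the ring oxygen O9, C7 between C4 and C1. C1 is the carbonyl carbon, with its own doubly bonded oxygen and a single bond to O9. The reaction as drawn: `CO[C:4]1=[C:5](C=O)[CH2:6][O:9][C:1](=O)[CH2:7]1>>CO[C:4]([C:5](C=O)=[CH2:6])=[CH2:7].O=[C:1]=[O:9]`. The reactant is a six-membered cyclic ester; the two products are an open-chain diene and carbon dioxide. The ring opens at two places: C7-C1 breaks and C6-O9 breaks, and C1 leaves with O9. O9-C1 rises to a double bond, which gives carbon dioxide, with C1 now bearing two doubly bonded oxygens. On the carbon side, C7-C4 and C5-C6 each rise to a double bond and C4-C5 drops to a single bond. C6 and C7 are now the methylene ends of the diene.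

A card (a summary in numbers, counted over reactions of one class) of this reaction's class rests on 45 reactions that we have computed ourselves; each is, as drawn, a retro-hetero-Diels-Alder loss of carbon dioxide from a 3,6-dihydro-2-pyranone to a diene; all of them start from a 3,6-dihydro-2-pyranone with groups at positions 4 and 5, neither of them an aryl or hetaryl group; their size: 9 to 12 non-hydrogen atoms in all. A barrier counts from the minimum at the reactant end of the path; all energies are electronic, at ωB97M-V/def2-TZVP//B3LYP-D3(BJ)/def2-SVP in the gas phase. The card's barriers have a median of 45.3 kcal/mol; eight of ten lie between 36.4 kcal/mol and 50.5 kcal/mol. With each member left out in turn, the median of the others misses its barrier by 3.3 kcal/mol on the mean and comes within two kcal/mol for 58% of them. Left out in its turn, this reaction is given 45.4 kcal/mol. Computed, this reaction's barrier comes to 37.3 kcal/mol. Against the card's middle eight tenths this barrier lies inside the span. The estimate is 8.1 kcal/mol too high; this miss is larger than the card's mean error, 3.3 kcal/mol. At the saddle point, for C7-C1 the card's middle eight tenths run from 1.69 Å to 1.80 Å, the card's estimate is 1.75 Å, the calculated length 1.74 Å; for C6-O9 the card's middle eight tenths run from 2.14 Å to 2.22 Å, the card's estimate is 2.18 Å, the calculated length 2.23 Å.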